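Start with what sits on the reacting atoms. The alkene is the same every time, `C[C:6](C1CCC1)=[CH2:2]`: C6 carries a methyl group and a cyclobutyl ring, and C2 is a plain methylene end with two hydrogens. The azide is the part that changes. Take the cyanomethyl one, `N#CC[N:3]=[N+:7]=[N-:4]`: N3 carries the group, N7 is the middle nitrogen with the formal plus charge, and N4 is the outer nitrogen with the formal minus charge and nothing else attached. Drawn in full, the reaction is `N#CC[N:3]=[N+:7]=[N-:4].C[C:6](C1CCC1)=[CH2:2]>>C[C@:6]1(C2CCC2)[N:4]=[N:7][N:3](CC#N)[CH2:2]1`.

The same atoms do the same job in all five members. A new bond N3-C2 forms, a new bond N4-C6 forms, and the reacting atoms make a ring of five atoms at the transition state. C2-C6 drops to a single bond, and N3-N7 drops to a single bond as well. The product as drawn is a five-membered ring with three nitrogens in a row, a double bond between N7 and N4, and no formal charges left. C6 ends up bonded to N4, C2, the methyl group and the cyclobutyl ring. The group on N3 stays where it was and now sits on a ring nitrogen.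

The one thing that varies is that group, placed directly on a nitrogen that takes a new bond, at the opposite end of the azide from N4. Four of the five azides put a methylene carbon on N3, and they differ in the next atom out. In the cyanomethyl azide that next atom is the carbon of the cyano group. In the methoxymethyl azide, `COC[N:3]=[N+:7]=[N-:4]`, it is an oxygen that carries a methyl group. In the ethyl azide, `CC[N:3]=[N+:7]=[N-:4]`, it is the carbon of a methyl group. In the allyl azide, `C=CC[N:3]=[N+:7]=[N-:4]`, it is one carbon of a carbon-carbon double bond. The vinyl azide, `C=C[N:3]=[N+:7]=[N-:4]`, stands apart: its double bond starts at the carbon attached straight to N3, with no methylene in between.

The forecaster reasoned that the ranking would be decided by the group on N3. The forecaster judged the alkene to be a plain electron-rich partner. It reasoned that the barrier would depend mainly on how low the accepting orbital of the azide would sit. Groups pulling electron density from N3 should lower that orbital and speed the addition. The forecaster expected that the cyanomethyl member would have the lowest barrier, because the cyano group would be the strongest pull in the set. The methoxymethyl member should come next, because its oxygen would give a weaker but real pull. The vinyl group would help as a mild acceptor by conjugation. The forecaster reasoned that this conjugation would be partly given up as N3 bends, and that the net gain would be small. That should leave the vinyl member in the middle. The allyl group was expected to behave close to a plain alkyl group, with a slight edge over ethyl from its unsaturation. The forecaster expected that ethyl would donate electrons and raise the orbital most, and that it would have the highest barrier.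

Unless something else is named, barriers are counted from the separated molecules and given in electronic energy, in the gas phase, at ωB97M-V/def2-TZVP//B3LYP-D3(BJ)/def2-SVP. The blind forecast that the barriers would rise in the order the cyanomethyl member, the methoxymethyl member, the vinyl member, the allyl member and the ethyl member holds as far as the calculation tells them apart: in rising order of the barrier in electronic energy above the separated molecules at ωB97M-V/def2-TZVP//B3LYP-D3(BJ)/def2-SVP in the gas phase: the cyanomethyl member, 18.9 kcal/mol; the ethyl member, 21.0 kcal/mol, and the methoxymethyl member, 21.1 kcal/mol, and the vinyl member, 21.4 kcal/mol, and the allyl member, 21.5 kcal/mol, about the same. The spread comes to a range of 2.6 kcal/mol between the lowest and the highest value of the barrier in electronic energy above the separated molecules at ωB97M-V/def2-TZVP//B3LYP-D3(BJ)/def2-SVP in the gas phase in the series. The method behind the geometries shows a range of 2.4 kcal/mol between the lowest and the highest value of the barrier in electronic energy above the separated molecules at B3LYP-D3(BJ)/def2-SVP in the gas phase in the series.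

Now the energy of the finished ring against the starting molecules. Closing the ring gives a reaction energy of -36.3 kcal/mol in electronic energy between the separate, relaxed molecules of the two sides at ωB97M-V/def2-TZVP//B3LYP-D3(BJ)/def2-SVP in the gas phase for the cyanomethyl member. The calculation then has a reaction energy of -35.4 kcal/mol in electronic energy between the separate, relaxed molecules of the two sides at ωB97M-V/def2-TZVP//B3LYP-D3(BJ)/def2-SVP in the gas phase for the vinyl member. Moving along the azides, there is a reaction energy of -34.8 kcal/mol in electronic energy between the separate, relaxed molecules of the two sides at ωB97M-V/def2-TZVP//B3LYP-D3(BJ)/def2-SVP in the gas phase for the methoxymethyl member. Another azide brings a reaction energy of -32.8 kcal/mol in electronic energy between the separate, relaxed molecules of the two sides at ωB97M-V/def2-TZVP//B3LYP-D3(BJ)/def2-SVP in the gas phase for the ethyl member. The remaining one brings a reaction energy of -33.5 kcal/mol in electronic energy between the separate, relaxed molecules of the two sides at ωB97M-V/def2-TZVP//B3LYP-D3(BJ)/def2-SVP in the gas phase for the allyl member.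

Back to the saddle point, and to the bonds on their way. Bond orders are Wiberg bond orders in the IAO basis, at B3LYP-D3(BJ)/def2-SVP. The transition state is early in all five members. On average the two forming bonds stand at 33% of their change in bond order at the transition state of the cyanomethyl member, and on average the two forming bonds stand at 32% of their change in bond order at the transition state of the methoxymethyl member. For the other three azides, on average the two forming bonds stand at 34% of their change in bond order at the transition state of the vinyl member, on average the two forming bonds stand at 34% of their change in bond order at the transition state of the ethyl member, and on average the two forming bonds stand at 34% of their change in bond order at the transition state of the allyl member.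

How evenly do the two new bonds share the work? The optimised structures have a synchronicity of 0.98 at the transition state of the cyanomethyl member and a synchronicity of 0.97 at the transition state of the vinyl member. The remaining azides come with a synchronicity of 0.99 at the transition state of the methoxymethyl member, a synchronicity of 1.00 at the transition state of the ethyl member and a synchronicity of 0.98 at the transition state of the allyl member.

Now the distances, with N4-C6 as the one to read across the azides. In rising order of the length of N4-C6 at the transition state: the vinyl member, 2.16 Å, and the allyl member, 2.17 Å, and the cyanomethyl member, 2.18 Å, and the ethyl member, 2.18 Å, about the same; the methoxymethyl member, 2.22 Å. N3-C2 is the distance to set beside it. Azide by azide, N3-C2 at the transition state of the cyanomethyl member, 2.19 Å, and N4-C6, 2.18 Å, are about the same, and N3-C2 at the transition state of the vinyl member, 2.17 Å, and N4-C6, 2.16 Å, are about the same. Likewise, N3-C2 at the transition state of the ethyl member, 2.15 Å, and N4-C6, 2.18 Å, are about the same, and N3-C2 at the transition state of the allyl member, 2.15 Å, and N4-C6, 2.17 Å, are about the same. N3-C2 at the transition state of the methoxymethyl member, 2.17 Å, is shorter than N4-C6, 2.22 Å.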